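`C/[N:8]=[N+:2](\C)[N-:6]C(=O)C(F)(F)F.N#CC[C:9]#[CH:3]>>C[N:8]1[N:2](C)[N:6](C(=O)C(F)(F)F)[CH:3]=[C:9]1CC#N`

`C/[N:8]=[N+:2](\C)[N-:6]C(=O)C(F)(F)F.C[C:9]#[CH:3]>>C[N:8]1[N:2](C)[N:6](C(=O)C(F)(F)F)[CH:3]=[C:9]1C`

One class holds both reactions shown: taken from left to right as drawn, either one is a 1,3-dipolar cycloaddition of an azimine to an alkyne.

Notes to self on this pair. Shared by both reactions: the same azimine on the left-hand side, a chain of three nitrogens, N8, N2 and N6, with a methyl group on N8, a methyl group on N2 and a trifluoroacetyl group on N6. N8-N2 is drawn as a double bond, N2 carries the formal positive charge and N6 the formal negative charge. The other left-hand molecule is a terminal alkyne, `[CH:3]#[C:9]CC#N` in the cyanomethyl member and `[CH:3]#[C:9]C` in the methyl member. C3 is its end carbon, the one with the hydrogen, C9 its inner carbon, and C9-C3 is drawn as a triple bond.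

The right-hand side of each member is one molecule, a five-membered ring of N8, N2, N6, C3 and C9. The same changes apply to both members. Two bonds form, N8-C9 and N6-C3. N8-N2 drops to a single bond and C9-C3 drops to a double bond. The formal charges on N2 and N6 are gone.

The one group that is changed is the group on C9: cyanomethyl in the cyanomethyl member, methyl in the methyl member. On the left it sits on the alkyne carbon C9, on the right on the ring carbon C9, so on each side it stands directly on an atom whose bonds change. In the cyanomethyl member the carbon attached to C9 is a methylene, and the cyano group sits further off, on that methylene.

The reaction energies compared are electronic ones, for the gas phase; a difference of 1.0 kcal/mol or less is too close to call; above that, the lower reaction energy is the more negative or less positive one; one definition serves both members: right-hand side less left-hand side, taken between the separate, relaxed molecules of the two sides; at neither level is a structure relaxed again: reactants and products stand as optimised at B3LYP-D3(BJ)/def2-SVP.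

At B3LYP/def2-SVP, -57.7 kcal/mol is computed as the reaction energy of the cyanomethyl member, -54.7 kcal/mol as that of the methyl member: the cyanomethyl member is lower in reaction energy by 3.0 kcal/mol.

The reaction energies at B3LYP-D3(BJ)/def2-SVP are -65.7 kcal/mol (the cyanomethyl member) and -62.4 kcal/mol (the methyl member), so that the cyanomethyl member lies 3.3 kcal/mol lower.

The difference, the methyl member's reaction energy less the cyanomethyl member's, is itself a reaction energy: that of a formal exchange, the methyl member's reaction run forwards and the cyanomethyl member's run backwards.

On going from B3LYP/def2-SVP to B3LYP-D3(BJ)/def2-SVP the reaction energy of the cyanomethyl member shifts by -8.0 kcal/mol, the one of the methyl member by -7.7 kcal/mol; the difference between the two changes by 0.3 kcal/mol, from +3.0 kcal/mol to +3.3 kcal/mol.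

Within the class (570 counted pairs from 377 reactions), the median shift of a reaction energy is 8.0 kcal/mol in size, the median change of a difference 0.4 kcal/mol; eight in ten differences change by 0.9 kcal/mol or less; 460 pairs can be ranked at B3LYP/def2-SVP, and at B3LYP-D3(BJ)/def2-SVP the ranking is unchanged in 424, reversed in none and lost, as too close, in 36; that count includes this pair.

If the pair is a new one of this class, no correction is applied: the difference at B3LYP/def2-SVP is taken over at B3LYP-D3(BJ)/def2-SVP, and eight times out of ten that misses by 0.9 kcal/mol or less; of the 460 ranked pairs the ranking survives in 424; one reaction energy alone shifts by 8.0 kcal/mol in the median, at least double the 0.4 kcal/mol of a difference; agreement between the two settings is counted; the accuracy of either level is a separate matter.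

Held against that rule, this pair's difference changes by 0.3 kcal/mol, within the rule's 0.9 kcal/mol; the ranking is the same both times: the cyanomethyl member lies lower at B3LYP/def2-SVP and at B3LYP-D3(BJ)/def2-SVP.

How often such an estimate holds was counted on some computed cases of the class; for further cases it may hold less often.

The reaction energies are better taken from ωB97M-V/def2-TZVP, which on the same geometries gives -62.8 kcal/mol for the cyanomethyl member and -59.7 kcal/mol for the methyl member.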